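`CC[C@@:2]1(C2CCC2)[CH2:1][C:8](=O)[O:5]1>>CC[C:2](C1CCC1)=[O:5].O=[C:8]=[CH2:1]` is the cyclobutyl member, and `CC[C@@:2]1(c2cc(F)cc(F)c2)[CH2:1][C:8](=O)[O:5]1>>CC[C:2](c1cc(F)cc(F)c1)=[O:5].O=[C:8]=[CH2:1]` is the 3,5-difluorophenyl member. The pair shown is made of two reactions of a single class: from left to right as drawn, a [2+2] cycloreversion of a beta-lactone to a ketene and a carbonyl compound each time.

Both members have the same core: the left-hand side is a single molecule, a beta-lactone with a four-membered ring. The ring runs from C2 through C1 and C8 to O5 and closes back onto C2. C8 is the carbonyl carbon of the lactone, C1 is a methylene carbon, and C2 carries an ethyl group and the group that varies. The right-hand side of each member is two separate molecules: a ketone that holds C2 and O5, and ketene, which holds C1 and C8. The bonds C1-C2 and O5-C8 break. C2-O5 rises to a double bond, and C1-C8 rises to a double bond. The one group that is changed stands on C2: a saturated four-membered carbon ring in the cyclobutyl member, a fluorinated benzene ring in the 3,5-difluorophenyl member. On the left-hand side this group is bonded directly to C2, an atom whose bonds change. On the right-hand side it is still bonded to C2, now the carbonyl carbon of the ketone, and it belongs to the molecule that holds neither C1 nor C8. The two fluorine atoms of the 3,5-difluorophenyl group stand further off, at the meta positions of its ring.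

Structures are not part of the comparison: reactants and products are those of B3LYP-D3(BJ)/def2-SVP, and so are the harmonic frequencies; which member has the lower, that is the more negative, reaction energy is said only for differences above 1.0 kcal/mol; the four reaction energies are computed at B3LYP-D3(BJ)/def2-SVP for the gas phase; for both members the reaction energy is taken between the separate, relaxed molecules of the two sides, right-hand side less left-hand side; each free energy is that of ideal gases at 1 atm and 298.15 K; one molecule ends as two in both reactions: translation and rotation are gained at the cost of vibration, a gain of entropy that the free energy counts and the electronic energy does not.

In electronic energy, 28.7 kcal/mol is computed as the reaction energy of the cyclobutyl member, 26.3 kcal/mol as that of the 3,5-difluorophenyl member, so that the 3,5-difluorophenyl member lies 2.4 kcal/mol lower.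

Taken in free energy, the reaction energy is 10.2 kcal/mol in the cyclobutyl member's case and 9.1 kcal/mol in the 3,5-difluorophenyl member's; the difference comes to 1.1 kcal/mol, and the lower value belongs to the 3,5-difluorophenyl member.

On paper, the 3,5-difluorophenyl member's reaction forwards and the cyclobutyl member's backwards add up to an exchange, whose energy is the 3,5-difluorophenyl member's reaction energy less the cyclobutyl member's.

Between electronic energy and free energy the shifts in reaction energy are -18.5 kcal/mol for the cyclobutyl member, -17.2 kcal/mol for the 3,5-difluorophenyl member; the difference was -2.4 kcal/mol and becomes -1.1 kcal/mol: a change of 1.3 kcal/mol.

Within the class (170 counted pairs from 138 reactions), the median shift of a reaction energy is 17.6 kcal/mol in size, the median change of a difference 0.6 kcal/mol; eight in ten differences change by 1.1 kcal/mol or less; of 136 pairs with a lower member in electronic energy, that member is still the lower in free energy in 124, the other one in none, and the call is too close in 12; that count includes this pair.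

If a further pair from the class is to be judged, estimate the difference in free energy by the one in electronic energy; eight times out of ten the two lie within 1.1 kcal/mol; in 124 of the 136 ranked pairs the lower member stays the same; the 0.6 kcal/mol of a difference compares with 17.6 kcal/mol for a reaction energy on its own: at least double; whether the harmonic treatment is right in itself, these counts do not say.

This pair's own difference changes by 1.3 kcal/mol between the two settings, outside the rule's 1.1 kcal/mol; and the 3,5-difluorophenyl member keeps the lower reaction energy from electronic energy to free energy.

How often such an estimate holds was counted on some computed cases of the class; for further cases it may hold less often.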